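`C[Si](C)(C)[C:4]1=[CH:2]C[CH:3]=[CH:9]1.FC(F)[CH:1]=[O:5]`

A trimethylsilyl group sits on C4 of the five-membered ring, right next to C2, and a methylene group links C2 to C3, while a difluoromethyl group sits on the carbonyl carbon C1 of the aldehyde: `C[Si](C)(C)[C:4]1=[CH:2]C[CH:3]=[CH:9]1.FC(F)[CH:1]=[O:5]>>C[Si](C)(C)[C:4]1=[CH:9][C@H:3]2C[C@@H:2]1[C@@H:1](C(F)F)[O:5]2`.

As drawn, from left to right, this step is a hetero-Diels-Alder reaction of a diene with a heterodienophile.

Which bonds must change? Two bonds form: C2-C1 is one new bond and C3-O5 is the other. C1-O5 drops to a single bond. C2-C4 and C9-C3 each drop to a single bond, and C4-C9 rises to a double bond.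

What should this cost? The forecaster reasoned that the strong, polarized carbonyl pi bond would give a higher barrier than an alkene partner. It also expected the difluoromethyl group to lower the empty orbital of the carbonyl and bring the barrier down. The trimethylsilyl group was thought to push electron density toward the diene ends and help the reaction along.

Which way should the energy go overall? The forecaster expected a downhill reaction. It also expected a smaller driving force than with an alkene partner, because a strong carbonyl pi bond would be traded for an ordinary carbon-oxygen sigma bond.

What follows is electronic energy at ωB97M-V/def2-TZVP on geometries from B3LYP-D3(BJ)/def2-SVP in the gas phase, with each barrier counted from the separated molecules, wherever nothing else is named.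

How high is the barrier, then? The calculation arrives at a barrier that comes to 11.7 kcal/mol above the separated molecules, in electronic energy at ωB97M-V/def2-TZVP//B3LYP-D3(BJ)/def2-SVP in the gas phase. The blind forecast of 18.0 kcal/mol for the barrier in electronic energy above the separated molecules at ωB97M-V/def2-TZVP//B3LYP-D3(BJ)/def2-SVP in the gas phase lies 6.3 kcal/mol over the calculated value.

Does that height depend on the method? Level after level on the same structures (the saddle point and the minima on both sides, from B3LYP-D3(BJ)/def2-SVP), the barrier in electronic energy above the separated molecules in the gas phase reads 6.0 kcal/mol at B3LYP-D3(BJ)/def2-SVP, 4.8 kcal/mol at B3LYP-D3(BJ)/6-31G(d), 3.7 kcal/mol at PBE0-D3(BJ)/def2-SVP, 9.2 kcal/mol at ωB97X-D/def2-SVP and 11.7 kcal/mol at ωB97M-V/def2-TZVP.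

Each of the other levels can also be set against the level of the geometry. A change of basis set comes first: with B3LYP-D3(BJ)/def2-SVP as the reference, B3LYP-D3(BJ)/6-31G(d)//B3LYP-D3(BJ)/def2-SVP gives a barrier, counted from the separated molecules, that is 1.2 kcal/mol lower, in electronic energy in the gas phase. A change of functional is the next case: with B3LYP-D3(BJ)/def2-SVP as the reference, PBE0-D3(BJ)/def2-SVP//B3LYP-D3(BJ)/def2-SVP gives a barrier, counted from the separated molecules, that is 2.3 kcal/mol lower, in electronic energy in the gas phase. One further functional completes the comparison: with B3LYP-D3(BJ)/def2-SVP as the reference, ωB97X-D/def2-SVP//B3LYP-D3(BJ)/def2-SVP gives a barrier, counted from the separated molecules, that is 3.2 kcal/mol higher, in electronic energy in the gas phase.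

What does a continuum medium do to the barrier? At B3LYP-D3(BJ)/def2-SVP, in electronic energy, a conductor-like polarizable continuum model of acetonitrile in place of the gas phase moves the barrier, counted from the separated molecules, by 0.6 kcal/mol: the two values count as about the same. With the second model of the same solvent, at B3LYP-D3(BJ)/def2-SVP, in electronic energy, the SMD (solvation model based on density) continuum model of acetonitrile in place of the gas phase moves the barrier, counted from the separated molecules, by 0.1 kcal/mol: the two values count as about the same. The other solvent comes next: at B3LYP-D3(BJ)/def2-SVP, in electronic energy, a conductor-like polarizable continuum model of toluene in place of the gas phase moves the barrier, counted from the separated molecules, by 0.2 kcal/mol: the two values count as about the same. Its second model closes the set: at B3LYP-D3(BJ)/def2-SVP, in electronic energy, the SMD (solvation model based on density) continuum model of toluene in place of the gas phase moves the barrier, counted from the separated molecules, by 0.5 kcal/mol: the two values count as about the same.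

Where does the step lead? The step delivers a reaction energy that comes to -15.3 kcal/mol between the minima at the two ends of the path, in electronic energy at ωB97M-V/def2-TZVP//B3LYP-D3(BJ)/def2-SVP in the gas phase. It also shows a reaction energy that comes to -11.2 kcal/mol between the minima at the two ends of the path, in electronic energy at B3LYP-D3(BJ)/def2-SVP in the gas phase. It comes with a reaction energy that comes to -20.9 kcal/mol between the separate, relaxed molecules of the two sides, in electronic energy at ωB97M-V/def2-TZVP//B3LYP-D3(BJ)/def2-SVP in the gas phase. The blind forecast of -14.0 kcal/mol for the reaction energy in electronic energy between the separate, relaxed molecules of the two sides at ωB97M-V/def2-TZVP//B3LYP-D3(BJ)/def2-SVP in the gas phase lies 6.9 kcal/mol over the calculated value.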